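Methyl groups sit on both carbons of the reacting pair in this drawing: `CS[C:8](=[S:9])[O:1][C:3](C)(C)[CH:7](C)C>>CS[C:8]([SH:9])=[O:1].C[C:3](C)=[C:7](C)C`.

The step drawn here, read from left to right, is a Chugaev elimination.

The left side is a single molecule, `CS[C:8](=[S:9])[O:1][C:3](C)(C)[CH:7](C)C`. C3 carries two methyl groups and is tied to O1. Its neighbour C7 carries two methyl groups of its own and the hydrogen H7. O1 is bonded to C8, the carbon of the thiocarbonyl group, whose sulfur is S9; C8 also bears a methylthio group. The right side is two molecules, `CS[C:8](=[O:1])[SH:9]` and `C[C:3](C)=[C:7](C)C`. One holds C8, O1, S9 and H7 along with the methylthio group; the other is an alkene made of C3, C7 and the four methyl groups, six carbons in all. On the product side H7-S9 is a new bond, while H7-C7 and C3-O1 are gone: one bond forms and two break. C7-C3 rises to a double bond, and O1-C8 rises to a double bond. C8-S9 drops to a single bond. In the transition state the six atoms H7, S9, C8, O1, C3 and C7 form a ring.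

Both reaction energies are taken between the separate, relaxed molecules of the two sides, the reactant side's energy being taken off the product side's; energies, geometries and harmonic frequencies alike come from B3LYP-D3(BJ)/def2-SVP, gas phase; throughout this class one molecule becomes two. The electronic reaction energy of this step, 13.1 kcal/mol, becomes 7.9 kcal/mol with zero-point energy: the correction amounts to -5.2 kcal/mol. Splitting one molecule into two turns some vibrations into free motion; each vibration holds zero-point energy even at absolute zero, and the product side carries less of that energy. Class aside, over 8,144 computed steps in which one molecule becomes two, none larger than 24 non-hydrogen atoms, the correction has a median of -3.8 kcal/mol, and four in five lie between -5.0 kcal/mol and -2.4 kcal/mol; for a step whose class is not counted, that gives: electronic reaction energy less 3.8 kcal/mol, margin 1.4 kcal/mol. Within the class, over 152 counted steps, the correction has its median at -5.0 kcal/mol; -5.5 kcal/mol to -4.5 kcal/mol holds four of five; the step told here stands inside that range. To estimate the reaction energy with zero-point energy of a further step of this class, take 5.0 kcal/mol off its electronic reaction energy and allow 0.5 kcal/mol, that range's farthest reach from its median; the two margins come from how far the corrections scatter; the error of the level itself is in neither. The coarser rule, worked on this step, gives 9.3 kcal/mol where the calculation has 7.9 kcal/mol: 1.4 kcal/mol apart, inside the coarser rule's margin of 1.4 kcal/mol. The class's rule on this step: 13.1 kcal/mol less 5.0 kcal/mol gives 8.1 kcal/mol, 0.2 kcal/mol from the computed 7.9 kcal/mol, inside the class's margin of 0.5 kcal/mol; here the class's rule comes nearer.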